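Three groups sit around the reacting atoms of the reactant `C#C[C@@H](OC=C)C1CCCC1`: a cyclopentyl ring, a terminal alkyne and a vinyl group on oxygen. The whole change, with the reacting atoms labelled, is `C1CCC([C@@H:9]([C:3]#[CH:7])[O:1][CH:6]=[CH2:4])C1>>C1CCC([CH:9]=[C:3]=[CH:7][CH2:4][CH:6]=[O:1])C1`. The step drawn here, read from left to right, is a propargyl Claisen-type [3,3]-sigmatropic rearrangement to an allene.

C9 bears one hydrogen, the cyclopentyl ring, the alkyne carbon C3 and the ether oxygen O1, and it is a stereocentre as drawn. C3 is triple-bonded to C7, the alkyne end, which carries the terminal hydrogen. O1 links C9 to C6, and C6 is double-bonded to C4, the methylene end of the vinyl group. Read along the chain, six atoms take part: C4, C6, O1, C9, C3 and C7. The two ends of that chain, C4 and C7, are unbonded in the reactant. The cyclopentyl ring stands on C9 outside the chain, and none of its bonds changes.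

At the transition state these reacting atoms form a ring of six atoms. One bond forms, C4-C7, and one breaks, O1-C9. Around them, C6-O1 rises to a double bond, C9-C3 rises to a double bond, C4-C6 drops to a single bond, and C3-C7 goes from triple to double.

The product, `[O:1]=[CH:6][CH2:4][CH:7]=[C:3]=[CH:9]C1CCCC1`, has a new carbon-carbon bond between C4 and C7, an aldehyde at C6 and an allene running through C9, C3 and C7. C4 is now a methylene group between the allene and the aldehyde, and C9 bears the cyclopentyl ring and its hydrogen.

On geometries from B3LYP-D3(BJ)/def2-SVP throughout: electronic energies in the gas phase, with barriers from the reactant at its lowest located minimum. From B3LYP/def2-SVP to B3LYP-D3(BJ)/def2-SVP this step's barrier goes from 28.4 kcal/mol to 27.2 kcal/mol: by -1.2 kcal/mol. Its class, 112 steps computed alike, has a median of -2.3 kcal/mol for that change, with eight of ten from -3.9 kcal/mol to -1.1 kcal/mol: this step lies inside that span. In eight of ten or more of these steps the class's median, added to the barrier at B3LYP/def2-SVP, gave the barrier at B3LYP-D3(BJ)/def2-SVP to within 1.6 kcal/mol: on a next step of the class computed alike allow for that much. On this step itself 28.4 kcal/mol with the median added gives 26.1 kcal/mol, 1.1 kcal/mol from the 27.2 kcal/mol at B3LYP-D3(BJ)/def2-SVP: within that allowance.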